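`C1CC1[C@@H:4]([C:9]#[CH:1])[O:5][CH:2]=[CH2:7]`

The reacting carbon C4 in the starting ether carries a cyclopropyl ring, one hydrogen, the oxygen O5 and the alkyne carbon C9. The step as drawn is `C1CC1[C@@H:4]([C:9]#[CH:1])[O:5][CH:2]=[CH2:7]>>C1CC1[CH:4]=[C:9]=[CH:1][CH2:7][CH:2]=[O:5]`. The step drawn here, read from left to right, is a propargyl Claisen-type [3,3]-sigmatropic rearrangement to an allene.

The reactant `[CH:1]#[C:9][C@@H:4]([O:5][CH:2]=[CH2:7])C1CC1` has two arms on O5. One arm is the vinyl group: C2 is joined to O5 and double-bonded to the methylene end C7. The other arm is the stereocentre C4, and from C4 the terminal alkyne runs out through C9 to C1, which holds the alkyne's one hydrogen. The cyclopropyl ring has three carbons, hangs on C4, and none of its bonds stands among those that change. The chain from C1 through C9, C4, O5 and C2 to C7 counts six atoms, with C1 and C7 at its two ends. At the saddle point the reacting atoms form a ring of six atoms.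

One carbon-carbon bond forms, C7-C1, joining the two ends of the chain. One carbon-oxygen bond breaks, O5-C4. C2-O5 rises to a double bond and C7-C2 drops to a single bond. C4-C9 rises to a double bond and C9-C1 drops to a double bond. In `[O:5]=[CH:2][CH2:7][CH:1]=[C:9]=[CH:4]C1CC1` the vinyl arm is now an aldehyde, with C2 bearing O5, its hydrogen and C7. The allene runs over C4, C9 and C1, with the cyclopropyl ring and a hydrogen on C4, and the new bond to the methylene C7 and a hydrogen on C1.

Both barriers are electronic energies in the gas phase, counted from the reactant at its lowest located minimum, on geometries from B3LYP-D3(BJ)/def2-SVP. From B3LYP/def2-SVP to B3LYP-D3(BJ)/def2-SVP this step's barrier goes from 26.5 kcal/mol to 24.6 kcal/mol: by -1.9 kcal/mol. For that change the class's median is -2.3 kcal/mol over 112 steps computed alike; eight of ten lie between -3.9 kcal/mol and -1.1 kcal/mol; this step lies inside that span. What to allow for on a next step of this class computed alike: 1.6 kcal/mol around the barrier at B3LYP/def2-SVP with the class's median added, as in eight of ten or more of these steps. On this step itself 26.5 kcal/mol with the median added gives 24.2 kcal/mol, 0.4 kcal/mol from the 24.6 kcal/mol at B3LYP-D3(BJ)/def2-SVP: within that allowance; with nothing added the two barriers lie 1.9 kcal/mol apart; this step is itself among the 112 steps counted.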